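Two bonds must form and two must break in `[CH2:5]=[CH2:1].NO[CH2:6][NH2:7]>>[CH3:5][CH3:1].[H]/[N:7]=[CH:6]/ON`: C1-H6 and C5-H7 form, while H6-C6 and H7-N7 break. H6 passes from C6 to C1, and H7 passes from N7 to C5. In the same step C6-N7 rises to a double bond and C1-C5 drops to a single bond. The oxygen on C6 and the terminal nitrogen on that oxygen stay bonded as drawn. At the saddle point the reacting atoms form a ring of six atoms: C1, C5, H7, N7, C6 and H6. This saddle point and the minima on both sides were optimised at B3LYP-D3(BJ)/def2-SVP, and every other level used for this step is a single point on those geometries. How high is the barrier to this exchange of hydrogens? What is the reaction energy? By how much does each number differ from one level to another? The level is B3LYP-D3(BJ)/def2-SVP in the gas phase and the energies are given in electronic energy, unless something else is named; a barrier is counted from the separated molecules. For the step in question the calculation finds a 38.1 kcal/mol barrier in electronic energy above the separated molecules at B3LYP-D3(BJ)/def2-SVP in the gas phase. The same calculation yields a reaction energy of -17.9 kcal/mol in electronic energy between the separate, relaxed molecules of the two sides at B3LYP-D3(BJ)/def2-SVP in the gas phase. The next level keeps the basis set of the optimisation. It yields a 42.3 kcal/mol barrier in electronic energy above the separated molecules at B3LYP/def2-SVP//B3LYP-D3(BJ)/def2-SVP in the gas phase. For the reaction as a whole it yields a reaction energy of -17.9 kcal/mol in electronic energy between the separate, relaxed molecules of the two sides at B3LYP/def2-SVP//B3LYP-D3(BJ)/def2-SVP in the gas phase. Set against B3LYP-D3(BJ)/def2-SVP, B3LYP/def2-SVP//B3LYP-D3(BJ)/def2-SVP raises the barrier, counted from the separated molecules, by 4.3 kcal/mol, both in electronic energy in the gas phase. The two remaining levels share a basis set of their own. The first of them gives a 46.9 kcal/mol barrier in electronic energy above the separated molecules at M06-2X/def2-TZVP//B3LYP-D3(BJ)/def2-SVP in the gas phase. For the reaction as a whole it gives a reaction energy of -15.5 kcal/mol in electronic energy between the separate, relaxed molecules of the two sides at M06-2X/def2-TZVP//B3LYP-D3(BJ)/def2-SVP in the gas phase. Set against B3LYP-D3(BJ)/def2-SVP, M06-2X/def2-TZVP//B3LYP-D3(BJ)/def2-SVP raises the barrier, counted from the separated molecules, by 8.8 kcal/mol, both in electronic energy in the gas phase. The second of them gives a 48.0 kcal/mol barrier in electronic energy above the separated molecules at ωB97M-V/def2-TZVP//B3LYP-D3(BJ)/def2-SVP in the gas phase. For the reaction as a whole it gives a reaction energy of -15.9 kcal/mol in electronic energy between the separate, relaxed molecules of the two sides at ωB97M-V/def2-TZVP//B3LYP-D3(BJ)/def2-SVP in the gas phase. Set against B3LYP-D3(BJ)/def2-SVP, ωB97M-V/def2-TZVP//B3LYP-D3(BJ)/def2-SVP raises the barrier, counted from the separated molecules, by 9.9 kcal/mol, both in electronic energy in the gas phase.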